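What bonds change in the step `C[Se@@:9](=[O:7])[C:1]1([CH3:4])CCCC1>>C[Se:9][OH:7].C1CC[C:1](=[CH2:4])C1`, and how high is its barrier?

Selenium Se9 carries three groups as drawn: a methyl group, the doubly bonded oxygen O7 and the ring carbon C1. Se9 is also drawn as a stereocentre. C1 belongs to a five-membered carbon ring and carries no hydrogen: its four bonds go to Se9, to the two ring methylene carbons beside it and to the methyl carbon C4. As drawn, from left to right, this step is a selenoxide syn elimination.

One molecule stands on the left and two on the right, so a bond between the two future fragments must break: that bond is C1-Se9. C4 carries three hydrogens, and H4 is the one among them that moves. H4-C4 breaks and H4-O7 forms, which takes H4 from carbon to the oxygen on selenium. The ring methylene carbons beside C1 carry hydrogens too, but the step as drawn leaves them in place. Two bonds therefore break and one forms. C4-C1, a single bond in the reactant, rises to a double bond. The five-membered ring stays intact, and the methyl group on Se9 stays on selenium.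

The products are two neutral molecules. In the selenium product, Se9 bears its methyl group and a single bond to O7, with no stereo mark left, and O7 bears the former H4. In the hydrocarbon, C1 bears a double bond to C4, which keeps two hydrogens.

Gas phase, electronic energies, barriers from the reactant at its lowest located minimum; the geometries come from B3LYP-D3(BJ)/def2-SVP. 17.1 kcal/mol at B3LYP-D3(BJ)/def2-SVP, 19.6 kcal/mol at B3LYP-D3(BJ)/def2-TZVP: this step's barrier moves by +2.5 kcal/mol between the two. The 57 steps of its class computed alike show +2.6 kcal/mol in the median for that change, eight of ten between +1.7 kcal/mol and +3.2 kcal/mol: this step lies inside that span. The barrier at B3LYP-D3(BJ)/def2-SVP with the class's median added came within 0.9 kcal/mol of the barrier at B3LYP-D3(BJ)/def2-TZVP in eight of ten or more of these steps: allow for as much on a next step of the class. For this step the sum is 19.7 kcal/mol and the barrier at B3LYP-D3(BJ)/def2-TZVP 19.6 kcal/mol: 0.1 kcal/mol apart, within the allowance; taken as it is, the barrier at B3LYP-D3(BJ)/def2-SVP misses that at B3LYP-D3(BJ)/def2-TZVP by 2.5 kcal/mol; this step is itself among the 57 steps counted.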